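At the reactant end of the path stand the two molecules on the left of the drawn reaction, `CC(=O)/[CH:2]=[N+:3](/C)[O-:9].C[C:8](CC#N)=[CH2:4]>>CC(=O)[C@@H:2]1[N:3](C)[O:9][C@@:8](C)(CC#N)[CH2:4]1`. The step drawn here, read from left to right, is a 1,3-dipolar cycloaddition of a nitrone to an alkene. One molecule holds the chain of C2, N3 and O9. C2 carries one hydrogen and an acetyl group, and it is joined to N3 by a double bond. N3 carries a methyl group and a formal positive charge, and O9, joined to N3 by a single bond, carries a formal negative charge. The other molecule holds a double bond between C4 and C8. C4 is a methylene end, and C8 carries a methyl group and a cyanomethyl group, whose cyano group stands one carbon away from C8. The drawn product shows which bonds must change. C2-C4 is a new bond, and O9-C8 is a new bond. They join the two molecules at both ends of the chain and close a ring of five atoms, whose atoms are C2, N3, O9, C8 and C4. C2-N3 drops to a single bond, C4-C8 drops to a single bond, and the formal charges on N3 and O9 are gone. C2 and C8 are stereocentres in the drawn product.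

Unless the sentence names something else, read every energy as electronic energy at B3LYP-D3(BJ)/def2-SVP in the gas phase and every barrier as measured from the complex of the two partners. The bond orders are of Wiberg's kind, in the IAO basis. What are the distances C2-C4 and O9-C8 at a point on the climb, and what energy does that point have? In the calculation, the point at 23% of the stretch of the path in which the bonds change has an electronic energy at B3LYP-D3(BJ)/def2-SVP in the gas phase of 13.0 kcal/mol above the complex of the two partners, with 2.43 Å for C2-C4 (bond order 0.14), 2.39 Å for O9-C8 (0.12). Where does the transition state lie? The transition state is reached at 47% of the stretch of the path in which the bonds change. How high is the barrier? The calculation gives a 17.6 kcal/mol barrier in electronic energy above the complex of the two partners at B3LYP-D3(BJ)/def2-SVP in the gas phase. Beside it stands a 20.3 kcal/mol barrier in electronic energy above the complex of the two partners at ωB97M-V/def2-TZVP//B3LYP-D3(BJ)/def2-SVP in the gas phase. How far have the two forming bonds changed at that point? At the transition state the two forming bonds stand, on average, at 38% of their change in bond order; under 40% counts as early and over 60% as late, so it is early; the per cent of the stretch measures something else, the place on the way. The transition state is exo, with the methyl group on the alkene as reference group, and s-trans at the carbonyl group on C2. The path runs in one stage.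

C2-C4 and O9-C8 are again the bonds to look at. The point at 51% of the stretch of the path in which the bonds change has an electronic energy at B3LYP-D3(BJ)/def2-SVP in the gas phase of 17.5 kcal/mol above the complex of the two partners, with 2.07 Å for C2-C4 (bond order 0.48), 2.11 Å for O9-C8 (0.36). At 51% of that stretch the path is not yet at its end: the energy there lies 36.7 kcal/mol above the minimum at the product end of the path. The computed step has a reaction energy that comes to -19.2 kcal/mol in electronic energy between the minima at the two ends of the path at B3LYP-D3(BJ)/def2-SVP in the gas phase.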